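I start with what the forecaster could see: the structures, the list of bonds that change, the level and the medium. It saw no computed number. I put myself in the same place and look at the reactant `N[CH:6]([OH:3])[NH:4][CH:8]=O`.

C6 carries an amino group, the hydroxyl oxygen O3 and N4. N4 in turn carries the formyl carbon C8. The products are `[H]/[N:4]=[CH:6]\N` and `O=[CH:8][OH:3]`. I read off what must happen. C6-O3 breaks. N4-C8 breaks. C8-O3 forms. C6-N4 rises to a double bond. The proton on O3 stays on O3 in both drawings. The four reacting atoms C6, N4, C8 and O3 close a ring of four atoms at the transition state.

Now the forecast. The forecaster reasoned that a four-membered array of this kind would cost a great deal of energy. It reasoned that addition at the carbonyl carbon and cleavage of the amide bond would have to happen in one passage. The amino group on C6 was expected to ease the departure of O3, but the forecaster thought that this would not remove the basic cost of the geometry. On the lengths, the forecaster expected the bond from C6 to O3 to be considerably stretched, since the oxygen would have to travel across the ring. It also thought that this bond should be the weakest link. The amide bond from N4 to C8 was expected to be stiffer and to stretch only moderately. With one bond well broken, one moderately stretched and the new bond still long, the forecaster concluded that the transition state would be central.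

I turn to the calculation and take geometry before energy. I begin with the leaving oxygen. The optimised reactant has C6-O3 at 1.39 Å at the reactant end of the path. At the saddle point I find C6-O3 at 2.06 Å at the transition state. The forecast of 1.95 Å for C6-O3 was 0.11 Å too short, which counts as a hit.

Next the amide bond. It starts as N4-C8 at 1.35 Å at the reactant end of the path, and the saddle point shows N4-C8 at 1.54 Å at the transition state. For this distance, the forecast of 1.70 Å for N4-C8 was 0.16 Å too long.

The new bond is the third thing to look at. The saddle point has C8-O3 at 1.83 Å, and the path ends with C8-O3 at 1.34 Å at the product end of the path. The mode across the saddle has a single imaginary frequency of 429i cm-1. In that motion C8-O3 makes up 56% of the stretching of the three forming and breaking bonds in the imaginary mode, and C6-O3 makes up 37% of the stretching of the three forming and breaking bonds in the imaginary mode.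

How far has each bond come? I need a convention here: charges are IAO charges and bond orders are Wiberg bond orders in the IAO basis, at B3LYP-D3(BJ)/def2-SVP. For the leaving oxygen, C6-O3 has covered 71% of the way to its product bond order at the transition state. For the amide bond, N4-C8 has covered 38% of the way to its product bond order, and for the new bond, C8-O3 has covered 41% of the way to its product bond order. I also note C6-N4 with a bond order of 1.29. As for the sequence, along the path C6-O3 changes before N4-C8, and the path has a single stage. The oxygen itself carries a charge of -0.56 e on O3 at the reactant end of the path and a charge of -0.70 e on O3 at the transition state.

Where does the saddle point stand along the whole change? I take the mean: on average the three forming and breaking bonds stand at 50% of their change in bond order. The blind forecast that the transition state would be central holds: this is a central transition state.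

Only the energies remain. The convention comes ahead of them: the level is M06-2X/def2-TZVP//B3LYP-D3(BJ)/def2-SVP in the gas phase and the energies are given in electronic energy, unless something else is named; a barrier is counted from the minimum at the reactant end of the path. The step as a whole has an 11.1 kcal/mol reaction energy in electronic energy between the minima at the two ends of the path at M06-2X/def2-TZVP//B3LYP-D3(BJ)/def2-SVP in the gas phase. Then the climb, and I check it at three levels. One gives a barrier in electronic energy above the minimum at the reactant end of the path at B3LYP-D3(BJ)/def2-SVP in the gas phase that comes to 55.2 kcal/mol. Another gives a barrier in electronic energy above the minimum at the reactant end of the path at ωB97M-V/def2-TZVP//B3LYP-D3(BJ)/def2-SVP in the gas phase that comes to 54.4 kcal/mol. The third, the one that was asked for, gives a barrier in electronic energy above the minimum at the reactant end of the path at M06-2X/def2-TZVP//B3LYP-D3(BJ)/def2-SVP in the gas phase that comes to 57.2 kcal/mol. On the height, the blind forecast of 40.0 kcal/mol for the barrier in electronic energy above the minimum at the reactant end of the path at M06-2X/def2-TZVP//B3LYP-D3(BJ)/def2-SVP in the gas phase was 17.2 kcal/mol too low.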